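`CC[C@H:3]1[O:7][C:4](=O)[C:6]1(C)C>>CC[CH:3]=[C:6](C)C.O=[C:4]=[O:7]`

`C[C:6]1(C)[C:4](=O)[O:7][C@@H:3]1c1ccoc1>>C[C:6](C)=[CH:3]c1ccoc1.O=[C:4]=[O:7]`

One class holds both reactions shown: taken from left to right as drawn, either one is a loss of carbon dioxide from a beta-lactone ([2+2] cycloreversion to an alkene).

The single change between the two structures is the group on C3: an ethyl group in the ethyl member, a 3-furyl group in the 3-furyl member. The left-hand side of each reaction holds one molecule, a four-membered ring of C3, O7, C4 and C6, in which C4 carries a carbonyl oxygen and C6 carries two methyl groups. The right-hand side holds two molecules, an alkene and carbon dioxide. Two ring bonds are gone there: C6-C4 breaks and C3-O7 breaks. C6-C3 rises to a double bond, the one of the alkene. O7-C4 rises to a double bond, and C4 with its two oxygen atoms makes up the carbon dioxide. The changed group sits directly on C3, an atom whose bonds change: on the left-hand side C3 is the ring carbon bonded to O7, and on the right-hand side it is an alkene carbon. The ethyl group is attached through its methylene carbon, and its methyl carbon stands one atom further off. The 3-furyl group is attached through a carbon of a five-membered ring holding one oxygen atom, and the other ring atoms stand further off.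

Lower means further towards the negative; at 1.0 kcal/mol or less apart, two reaction energies are too close to call; one definition serves both members: right-hand side less left-hand side, taken between the separate, relaxed molecules of the two sides; the four numbers rest on the structures optimised at B3LYP-D3(BJ)/def2-SVP, on which the harmonic frequencies are computed at the same level; the reaction energies compared come from the single level B3LYP-D3(BJ)/def2-SVP, for the gas phase; in the free energies the temperature is 298.15 K and each molecule is an ideal gas at 1 atm; both reactions split one molecule into two; the entropy gained with the new free motion enters only the free energy, with a minus sign.

The ethyl member's reaction energy in electronic energy amounts to -7.7 kcal/mol, the 3-furyl member's to -11.6 kcal/mol: a difference of 3.9 kcal/mol, and the 3-furyl member lies lower.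

The ethyl member has a reaction energy of -22.3 kcal/mol in free energy, the 3-furyl member one of -25.7 kcal/mol: the 3-furyl member is lower in reaction energy by 3.4 kcal/mol.

Subtracting the ethyl member's reaction energy from the 3-furyl member's gives the energy of a formal exchange: the 3-furyl member's reaction forwards, the ethyl member's backwards.

The ethyl member's reaction energy shifts by -14.6 kcal/mol between electronic energy and free energy; the 3-furyl member's shifts by -14.1 kcal/mol; that takes the difference from -3.9 kcal/mol to -3.4 kcal/mol: a change of 0.5 kcal/mol.

Within the class (196 counted pairs from 106 reactions), by size, reaction energies shift by 13.7 kcal/mol in the median and differences change by 0.4 kcal/mol; eight in ten differences change by no more than 0.7 kcal/mol; a lower member is named in electronic energy in 140 pairs; in free energy that member stays lower in 133, gives way in none, and the call is too close in 7; this pair is part of that count.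

Given a further pair from this class, take the difference as it stands in electronic energy and use that value in free energy: eight pairs out of ten stay within 0.7 kcal/mol; the ranking is kept in 133 of 140 ranked pairs; the 0.4 kcal/mol of a difference compares with 13.7 kcal/mol for a reaction energy on its own: at least double; whether the harmonic treatment is right in itself, these counts do not say.

Held against that rule, this pair's difference changes by 0.5 kcal/mol, within the rule's 0.7 kcal/mol; the ranking is the same both times: the 3-furyl member lies lower in electronic energy and in free energy.

How often such an estimate holds was counted on some computed cases of the class; for further cases it may hold less often.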